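`C[C:4]1(C)[CH:5]=[CH:1][CH:3]=[C:6](C2OCCO2)[S:7]1`

Begin with the drawing and trust nothing beyond it. Two methyl groups sit on C4, the saturated ring carbon, and C4 is bonded to the ring sulfur S7. On C6, the other ring neighbour of S7, sits a five-membered ring with two oxygen atoms. Each of C5, C1 and C3, the carbons that run from C4 round to C6, carries one hydrogen. The step as drawn is `C[C:4]1(C)[CH:5]=[CH:1][CH:3]=[C:6](C2OCCO2)[S:7]1>>C[C:4](C)=[CH:5]/[CH:1]=[CH:3]\[C:6](C1OCCO1)=[S:7]`. The step drawn here, read from left to right, is a six-electron ring opening of a 2H-thiopyran, in which the bond from sulfur to the saturated ring carbon breaks, to an open-chain thiocarbonyl compound with a cis middle double bond.

In the drawing S7-C4 breaks and no bond forms. S7-C6 rises to a double bond, C4-C5 rises to a double bond, and C1-C3 rises to a double bond. C5-C1 drops to a single bond, and C3-C6 drops to a single bond. The two methyl groups stay on C4, and the ring with the two oxygen atoms stays on C6.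

What may a reader claim from this before seeing any energy? From the structures one would expect one concerted event through one transition state, which should give a path in one stage. The forecaster reasoned that the open chain would lie above the closed ring. It reasoned that the opening would trade a strong single bond for a weak thiocarbonyl pi bond. The forecaster concluded that such a climb would put the transition state on the product side, and that it would be late. The two methyl groups on C4 should weaken the bond to sulfur, and the forecaster mistakenly supposed that lost cyclic conjugation should cost energy, though the saturated C4 leaves the ring no such conjugation to lose. The forecaster judged the barrier from these two premises.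

Such claims need checking. Unless something else is named, barriers are counted from the minimum at the reactant end of the path and given in electronic energy, in the gas phase, at B3LYP-D3(BJ)/def2-SVP. Further, the bond orders are of Wiberg's kind, in the IAO basis.

Start with the breaking bond. How long is S7-C4 near the start of the stretch? At 5% of the stretch of the path in which the bonds change, the electronic energy at B3LYP-D3(BJ)/def2-SVP in the gas phase is 8.7 kcal/mol above the minimum at the reactant end of the path, with S7-C4 at 2.00 Å (bond order 0.88). Where is the saddle? The transition state is reached at 71% of the stretch of the path in which the bonds change. What is S7-C4 at that place? At 71% of the stretch of the path in which the bonds change, the electronic energy at B3LYP-D3(BJ)/def2-SVP in the gas phase is 24.2 kcal/mol above the minimum at the reactant end of the path, with S7-C4 at 2.64 Å (bond order 0.28). The blind forecast that the transition state would be late holds: judged by how far the bond change has come at the transition state, 73% (under 40% early, over 60% late), the transition state is late; the per cent of the stretch says where it lies on the way, which is another measure.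

How high is that saddle? The calculation offers a barrier of 33.0 kcal/mol above the minimum at the reactant end of the path, in electronic energy at ωB97M-V/def2-TZVP//B3LYP-D3(BJ)/def2-SVP in the gas phase. Along the path itself it has a barrier of 24.2 kcal/mol above the minimum at the reactant end of the path, in electronic energy at B3LYP-D3(BJ)/def2-SVP in the gas phase. The blind forecast of 27.0 kcal/mol for the barrier in electronic energy above the minimum at the reactant end of the path at B3LYP-D3(BJ)/def2-SVP in the gas phase turned out 2.8 kcal/mol too high.

Now the shape of the path. The blind forecast that the path would run in one stage holds: the path has a single stage.

And S7-C4 near the close of the stretch, what remains of it? At 98% of the stretch of the path in which the bonds change, the electronic energy at B3LYP-D3(BJ)/def2-SVP in the gas phase is 22.6 kcal/mol above the minimum at the reactant end of the path, with S7-C4 at 2.89 Å (bond order 0.09). At 98% of that stretch the path is not yet at its end: the energy there lies 4.2 kcal/mol above the minimum at the product end of the path. The calculation ends on a reaction energy that comes to 18.4 kcal/mol between the minima at the two ends of the path, in electronic energy at B3LYP-D3(BJ)/def2-SVP in the gas phase.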